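On the nitrogen chain `COC(=O)[N-:2]/[N+:6](C)=[N:8]/C`, three nitrogens run in a row: N2, N6, N8. N2, at one end, carries a methoxycarbonyl group and the formal negative charge. N6, in the middle, carries a methyl group and the formal positive charge. N8, at the other end, carries a methyl group and is drawn with a double bond to N6. The partner `CO[C:7]#[C:3]C` is a small molecule built around a carbon-carbon triple bond. C7, at one end of that triple bond, carries a methoxy group through its oxygen, and C3, at the other end, carries a methyl group. Each of the four end atoms, N2, N8, C3 and C7, therefore bears one group.

The whole change is written `COC(=O)[N-:2]/[N+:6](C)=[N:8]/C.CO[C:7]#[C:3]C>>COC(=O)[N:2]1[N:6](C)[N:8](C)[C:3](C)=[C:7]1OC`. Two bonds form in this reaction: the new bond N8-C3 joins the methyl-bearing end of the chain to the methyl-bearing carbon, and the new bond N2-C7 joins the methoxycarbonyl-bearing end to the methoxy-bearing carbon. In the same step, N8-N6 drops to a single bond and C3-C7 drops to a double bond.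

The product `COC(=O)[N:2]1[C:7](OC)=[C:3](C)[N:8](C)[N:6]1C` is a five-membered ring of three nitrogens and two carbons, drawn with no formal charges. Every group stays on the atom that carried it. Going round the ring, N2 has the methoxycarbonyl group, N6 and N8 each have a methyl group, C3 has the third methyl group, and C7 has the methoxy group. The ring's one double bond joins the two carbons, so the methoxy group and the methoxycarbonyl group stand on neighbouring ring atoms.

This reaction's class has a card, which rests on 36 reactions of our own computing; each is, as drawn, a 1,3-dipolar cycloaddition of an azimine to an alkyne, and has a path that joins its two ends; all of them pair an azimine with an internal alkyne or ethyne; the card was counted without this reaction, of which the same holds. A barrier counts from the separated molecules; all energies are electronic, at ωB97M-V/def2-TZVP//B3LYP-D3(BJ)/def2-SVP in the gas phase. The card's median barrier, 13.7 kcal/mol, serves as the estimate for this reaction; eight of ten of the card's barriers lie between 8.0 kcal/mol and 21.5 kcal/mol. The card's test on itself: each member is left out in turn and given the median of the others; the mean absolute error is 3.5 kcal/mol, and 53% of the estimates lie within two kcal/mol. Computed for this reaction itself, the barrier is 12.9 kcal/mol. This barrier lies inside the span in which eight of ten of the card's barriers lie. The estimate is 0.8 kcal/mol too high; this miss is smaller than the card's mean error, 3.5 kcal/mol. At the saddle point, N8-C3 measures 2.08 Å to 2.20 Å in eight of ten of the card's reactions; the estimate, their median, is 2.16 Å, the calculated length 2.17 Å, 0.01 Å apart; N2-C7 measures 2.12 Å to 2.22 Å in eight of ten of the card's reactions; the estimate, their median, is 2.19 Å, the calculated length 2.31 Å, 0.12 Å apart. The estimate has the two forming bonds equally long to within 0.03 Å; in the calculation N2-C7 is the longer. The saddle point is early, judged by how far the bond changes have come.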